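I look at the drawing before anything else: `C[C@H]1O[C@H:3]1[CH2:2][OH:6]>>C[C@H]1O[CH2:3]1.[O:6]=[CH2:2]`. C3 is a carbon of a three-membered ring that holds one oxygen. The other ring carbon bears a methyl group. On C3 hangs a hydroxymethyl group: C2 is its carbon, O6 its oxygen, H6 the hydrogen on O6.

What has to change? C3-C2 breaks. O6-H6 breaks. C3-H6 forms. C2-O6 rises to a double bond. The products are `C[C@@H]1[CH2:3]O1` and `[CH2:2]=[O:6]`. The reacting atoms are C3, C2, O6 and H6, so the hydrogen has to reach a carbon that sits two bonds from its oxygen.

Now I commit to what the structures suggest. The forecaster reasoned that a hydrogen handed from oxygen to carbon inside so small a ring of reacting atoms would be costly. It reasoned that the electrons of the breaking carbon-carbon bond could not align with the orbitals that accept the hydrogen. The forecaster thought that the three-membered ring would not help, since C3 should be a poor acceptor of a proton-like hydrogen. It thought that the new carbon-oxygen double bond would do little for the saddle point itself. A very high barrier was therefore expected. For the hydrogen, the forecaster pictured a place between its two partners, and it expected the hydrogen to stand closer to the oxygen than to the carbon. It argued that the oxygen-hydrogen bond would have given up a larger share of its bond order than the carbon-hydrogen bond would have taken up, so that O6-H6 should be the bond further along.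

The saddle point and the energies at ωB97X-D3/def2-TZVP are those of the data set of Grambow, Pattanaik and Green: electronic energies in the gas phase, each side as the set optimised it, the molecules of a side together as one complex. The set checked that the motion of the imaginary mode fits the bonds that change and reports no path followed down from the saddle point. Bond orders (Wiberg, IAO basis) and IAO charges are ours, at B3LYP-D3(BJ)/def2-SVP on the set's geometries, as is any energy named at that level.

Where does the hydrogen sit? The optimised saddle point has lengths of 1.37 Å for C3-H6 and 1.37 Å for O6-H6 and 1.93 Å for C3-C2 at the transition state. For reference I note O6-H6 at 0.96 Å in the reactant and C3-C2 at 1.50 Å. On the new bond to carbon, the blind forecast of 1.45 Å for C3-H6 at the transition state is 0.08 Å longer than the calculated value and counts as a hit. The forecast of 1.30 Å for O6-H6 is 0.07 Å shorter than the calculated value and counts as a hit.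

How far has each bond come? Lengths alone do not tell me, so I turn to bond orders. I find C3-H6 with a bond order of 0.28 and O6-H6 with a bond order of 0.21. Between the two bonds to hydrogen: the forecast that O6-H6 would be further along than C3-H6 at the transition state holds: at the transition state, O6-H6 is further along than C3-H6; by the shares of their change, 76% for O6-H6 and 29% for C3-H6. For the carbon-carbon bond, C3-C2 stands at 59% of its change in bond order. Over all three, the three forming and breaking bonds have made 55% of their change in bond order on average, and the transition state is central.

What moves in the imaginary mode? The frequency analysis shows a single imaginary frequency of 2072i cm-1.

How high is it? The calculation gives a 97.4 kcal/mol barrier above the reactant. Against that number, the blind forecast of 76.0 kcal/mol for the barrier lies 21.4 kcal/mol under the calculated value. Next I set the two sides against each other and find a reaction energy that comes to 19.5 kcal/mol. For the way back there is a reverse barrier above the products' complex that comes to 77.9 kcal/mol.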